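Which groups sit on the reacting atoms in `CC(C)(C)O[C:8](/[CH:3]=[CH:4]\[CH:6]=[CH2:5])=[CH2:1]>>CC(C)(C)O[C:8]1=[CH:3][CH:4]=[CH:6][CH2:5][CH2:1]1`? C8 carries a tert-butoxy group, bound through its oxygen, and also stands in the carbon chain between C1 and C3. C1 and C5 are methylene ends, each with two hydrogens. C3, C4 and C6 each bear one hydrogen and no other group.

The step drawn here, read from left to right, is a 6 pi electrocyclic ring closure.

How are these carbons joined in the reactant? They form an open chain running C1, C8, C3, C4, C6, C5. Its three double bonds are C8-C1, C4-C3 and C5-C6, and the single bonds C3-C8 and C6-C4 link them. The C4-C3 double bond is drawn cis: C8 and C6 stand on the same side of it, and the two methylene ends belong to those carbons.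

Which bonds change? C5-C1 forms, joining the two ends of the chain. C8-C1 drops to a single bond. C4-C3 drops to a single bond. C5-C6 drops to a single bond. C3-C8 rises to a double bond. C6-C4 rises to a double bond. No bond breaks outright.

Does the tert-butoxy group take part in these changes? As drawn, the bond from C8 to oxygen stands in reactant and product alike, and the tert-butyl group stays on that oxygen.

What is new in the product? A six-membered ring of carbon atoms, closed by C5-C1, with two double bonds in it. C1 and C5 now stand as neighbouring ring methylene groups, each still with two hydrogens. C8 is a ring carbon bearing the tert-butoxy group, with C1 and C3 as its ring neighbours.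

Counted from the reactant at its lowest located minimum: electronic energies, gas phase, geometries from B3LYP-D3(BJ)/def2-SVP throughout. The barrier of this step: 27.3 kcal/mol at B3LYP-D3(BJ)/def2-SVP; 29.0 kcal/mol at ωB97M-V/def2-TZVP; the move, +1.7 kcal/mol. The 171 steps of its class computed alike show +1.8 kcal/mol in the median for that change, eight of ten between +1.0 kcal/mol and +3.1 kcal/mol: this step lies inside that span. For a next step of this class computed alike: add the class's median to the barrier at B3LYP-D3(BJ)/def2-SVP and allow for 1.3 kcal/mol: so near the sum came to the barrier at ωB97M-V/def2-TZVP in eight of ten or more of these steps. On this step itself 27.3 kcal/mol with the median added gives 29.1 kcal/mol, 0.1 kcal/mol from the 29.0 kcal/mol at ωB97M-V/def2-TZVP: within that allowance.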